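What has to happen to the bonds in this reaction: `COc1cccc([C:6]2=[C:2](C)[CH2:8][S@@:5](=O)[O:1][CH2:9]2)c1>>COc1cccc([C:6]([C:2](C)=[CH2:8])=[CH2:9])c1.O=[S:5]=[O:1]`?

The bonds to break are C8-S5 and C9-O1, and the step forms no bond between atoms that are unbonded in the reactant. The step drawn here, read from left to right, is a retro-hetero-Diels-Alder loss of sulfur dioxide from a sultine to a diene.

Take the reactant atom by atom. It holds one six-membered ring besides the benzene ring, and walking round it gives C6, C2, C8, S5, O1, C9 and back to C6. C6 and C2 share the carbon-carbon double bond of that ring. C2 carries a methyl group. C6 carries a benzene ring with a methoxy group meta to the point of attachment. C8 and C9 are both methylene carbons: C8 links C2 to sulfur, and C9 links C6 to oxygen. S5 bears C8, the ring oxygen O1 and one further oxygen doubly bonded outside the ring; it is a stereocentre, drawn with a defined configuration.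

Four further bonds change their order. C2-C6 drops to a single bond. C8-C2 rises to a double bond, C6-C9 rises to a double bond, and O1-S5 rises to a double bond. One molecule becomes two. The diene has new methylene ends at C8 and C9, with the methyl group on C2 and the substituted benzene ring on C6. The second product is sulfur dioxide, with O1 and the other oxygen both doubly bonded to S5. At the saddle point the reacting atoms form a ring of six atoms, and its shape is exo.

Both barriers are electronic energies in the gas phase, counted from the reactant at its lowest located minimum, on geometries from B3LYP-D3(BJ)/def2-SVP. This step's barrier reads 21.5 kcal/mol at B3LYP-D3(BJ)/def2-SVP and 17.1 kcal/mol at B3LYP-D3(BJ)/def2-TZVP, a move by -4.4 kcal/mol. Eight of ten of the 105 steps of its class computed alike show a move between -5.3 kcal/mol and -3.3 kcal/mol, with a median of -4.7 kcal/mol: this step lies inside that span. For a next step of this class computed alike: add the class's median to the barrier at B3LYP-D3(BJ)/def2-SVP and allow for 1.4 kcal/mol: in eight of ten or more of these steps the sum lay that near the barrier at B3LYP-D3(BJ)/def2-TZVP. On this step itself 21.5 kcal/mol with the median added gives 16.8 kcal/mol, 0.3 kcal/mol from the 17.1 kcal/mol at B3LYP-D3(BJ)/def2-TZVP: within that allowance; with nothing added the two barriers lie 4.4 kcal/mol apart; this step is one of the 105 steps counted.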